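The chain `[CH2:5]=[CH:11]/[C:6](=[CH:3]\[CH:8]=[CH:4]/[C:1](=[CH2:9])C)c1ccoc1` ends in two methylene groups, C5 and C9, and these are the atoms that become joined. C9 is double-bonded to C1, which carries a methyl group. C5 is double-bonded to C11, and C11 is joined to C6, which carries a furan ring bound through a carbon that is not next to the ring oxygen. One chain end thus has its substituent on the neighbouring atom, the other has it two atoms away. The change as drawn is `C[C:1](/[CH:4]=[CH:8]\[CH:3]=[C:6](\c1ccoc1)[CH:11]=[CH2:5])=[CH2:9]>>C/[C:1]1=[CH:4]/[CH:8]=[CH:3]\[C:6](c2ccoc2)=[CH:11]/[CH2:5][CH2:9]1`. C5-C9 forms. The ring of the product holds eight carbon atoms. In the same step C1-C9, C8-C4, C6-C3 and C5-C11 drop to single bonds, while C4-C1, C3-C8 and C11-C6 rise to double bonds.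

The step drawn here, read from left to right, is an 8 pi electrocyclic ring closure of an octatetraene. The barrier is counted from the lowest conformer of the tetraene; the reactant end of the computed path is a coiled form of the chain that lies above that conformer, so a height counted from that end is smaller and is not the barrier of the reaction.

Throughout, by bond order is meant the Wiberg bond order in the IAO basis, by charge the IAO charge, at B3LYP-D3(BJ)/def2-SVP. Several questions are open. How long is the new bond at the saddle point, and how much of its bond order is present there? How have the bonds along the chain changed by that point? Does electron density pass from one chain end to the other?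

The optimised structure has C5-C9 measuring 2.32 Å at the transition state, set against C5-C9 measuring 1.53 Å at the product end of the path. The new link appears as C5-C9 with a bond order of 0.29 at the transition state, and C5-C9 has made 26% of its change in bond order. This is an early transition state.

Along the chain, the two terminal double bonds of the tetraene stand as C1-C9 with a bond order of 1.52 at the transition state and C5-C11 with a bond order of 1.57. The two inner double bonds stand as C8-C4 with a bond order of 1.51 and C6-C3 with a bond order of 1.44. The three links between the double bonds stand as C4-C1 with a bond order of 1.30, C3-C8 with a bond order of 1.35 and C11-C6 with a bond order of 1.28.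

Now the two chain ends, which bear different neighbours. The path starts with -0.25 e on C5 at the reactant end of the path and -0.27 e on C9. The saddle point has -0.24 e on C5 at the transition state and -0.26 e on C9.

How high is the climb to this structure? As for energies, here the level is ωB97M-V/def2-TZVP//B3LYP-D3(BJ)/def2-SVP in the gas phase, energies are told in electronic energy and a barrier is measured from the reactant at its lowest located minimum, save where something else is named. The calculation gives a barrier of 13.7 kcal/mol at ωB97M-V/def2-TZVP//B3LYP-D3(BJ)/def2-SVP in the gas phase, in electronic energy, above the reactant at its lowest located minimum. Does a continuum of acetonitrile move this height? The barrier, counted from the reactant at its lowest located minimum, moves by 0.2 kcal/mol on the way from the gas phase into the SMD (solvation model based on density) continuum model of acetonitrile, at B3LYP-D3(BJ)/def2-SVP, in electronic energy: the two values count as about the same.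

Where does the step end? The ring closure comes out with a -18.4 kcal/mol reaction energy at ωB97M-V/def2-TZVP//B3LYP-D3(BJ)/def2-SVP in the gas phase, in electronic energy, between the reactant and the product, each at its lowest located minimum.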